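What barrier, and what lengths for the two bonds that form and break at the transition state, belong to the step `[c:1]1([C@@H]2N(N=C(C2)C(C)(C)C)c2ccc(cc2)Cl)cc([c:7]([cH:4][cH:5]1)[O:2][C:3](C)(C)[CH:10]=[CH2:6])Cl>>C1([C:7](=[O:2])[C@@H:4]([CH:5]=[C:1](C=1)[C@H]1CC(C(C)(C)C)=NN1c1ccc(cc1)Cl)[CH2:6][CH:10]=[C:3](C)C)Cl`?

The forecaster could see only the structures, the bonds that change, the level and the medium; it could see no number of the calculation. What happens here is a Claisen rearrangement of an allyl aryl ether.

In the reactant O2 joins ring carbon C7 to C3, and C3 carries two methyl groups and a vinyl group made of C10 and C6. C7 has two ring neighbours: C4 bears hydrogen and the other bears chlorine. Between the drawn structures C6-C4 forms and C3-O2 breaks, O2-C7 becomes double, C10-C3 becomes double, and C6-C10 turns into a single bond.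

The forecaster reasoned that the main cost would be the loss of the benzene ring, only partly repaid by the new carbonyl group. The forecaster judged that the two methyl groups on C3 would matter most. They should weaken the carbon-oxygen bond, stabilise allyl-like positive character at C3 and make the new alkene more substituted. These effects were expected to bring the barrier below that of a plain allyl aryl ether. The ring chlorine was expected to help slightly by making the phenoxy fragment a better leaving partner. The forecaster pictured the transition state as a phenoxy and allyl pair held together. The tertiary centre and the good phenoxy fragment should stretch C3-O2 beyond its length in the unsubstituted parent. The forecaster reasoned that C6-C4 would be long because the terminal methylene would need little approach once the oxygen bond had loosened.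

Behind both geometries and energies stands OrbMol v2, which is a neural network potential. Numbers mean gas-phase electronic energy, measured from the minimum on the reactant side.

The step comes with a reaction energy of 7.6 kcal/mol, between the two end minima. The calculation gives it a barrier of 31.7 kcal/mol. The blind guess of 31.0 kcal/mol for the barrier lay 0.7 kcal/mol too low. The barrier is that of one initial conformer.

Now the bonds. Wiberg bond orders were taken from GFN2-xTB. The two bonds drawn as forming and breaking carry a bond order of 0.31 for C6-C4 in the transition structure and a bond order of 0.23 for C3-O2. Among the ring bonds stand a bond order of 1.19 for C7-C4, a bond order of 1.29 for C4-C5 and a bond order of 1.53 for C5-C1. Outside the ring stand a bond order of 1.48 for O2-C7, a bond order of 1.41 for C10-C3 and a bond order of 1.50 for C6-C10.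

The lengths come next, with the carbon-oxygen bond in front. The optimised structures have a C3-O2 length of 1.47 Å at the path's reactant end and C3-O2 measuring 2.19 Å in the transition state. The forecast of 2.35 Å for C3-O2 lay 0.16 Å too long.

For the new carbon-carbon bond, the optimised structures have a C6-C4 separation of 1.57 Å in the path's last minimum and C6-C4 measuring 2.21 Å at the saddle point. The forecast of 2.40 Å for C6-C4 lay 0.19 Å too long. The potential was fitted to ωB97M-V in def2-TZVPD. A shift fitted to DFT on like steps lowered the energy of the saddle point by three tenths of a kcal/mol.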